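We begin with the forecaster's thought on seeing the structures, so let us write the step on the board where all of us can read it: `Cl[C:5]1=[CH:3][CH:1]=[CH:8]C1.O=C/[CH:2]=[CH:7]/c1ccco1>>O=C[C@H:2]1[C@@:5]2(Cl)C[C@H:8]([CH:1]=[CH:3]2)[C@@H:7]1c1ccco1`. The step drawn here, read from left to right, is a Diels-Alder reaction. Partner A is `Cl[C:5]1=[CH:3][CH:1]=[CH:8]C1`, which bears C1, C3, C5 and C8, and partner B is `O=C/[CH:2]=[CH:7]/c1ccco1`, which bears C2 and C7. Two bonds form, C5-C2 and C8-C7. C5 carries the chlorine, C2 carries the formyl group and C7 carries the furyl ring.

The forecaster thought that the aldehyde group would pull electron density out of the alkene. It reasoned that C7 would be the more electrophilic end because it stood remote from the carbonyl. The forecaster expected the unsubstituted end C8 to reach C7 through the shorter partial bond. The forecaster argued that C5-C2 would be the longer partial bond since C5 would have to become a quaternary carbon with C2 next to the carbonyl.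

Then there is the height of the climb. The forecaster reasoned that bringing two molecules together would add a free-energy cost. It expected the furyl group and the chlorine to raise the barrier as well. The forecaster concluded that the transition state would be early because the forming bonds would still be long there and the shorter one only partly developed.

Let us leave all of that on the left of the board and turn to what the calculation finds. The path runs in one stage. The reacting atoms form a ring of six atoms at the transition state, in the exo arrangement with the carbonyl group s-cis.

How long are the new bonds at that point? The optimised structure has C5-C2 at 2.26 Å at the transition state. The forecast of 2.45 Å for C5-C2 came out 0.19 Å too long. What about the other new bond? Here we read C8-C7 at 2.11 Å. The forecast of 2.12 Å for C8-C7 came out 0.01 Å too long, which counts as a hit. For scale, we write beside them C5-C2 at 1.58 Å at the product end of the path and C8-C7 at 1.58 Å.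

Now we ask how far the bonds have come, and for that we fix our terms: by bond order is meant the Wiberg bond order in the IAO basis, by charge the IAO charge, at B3LYP-D3(BJ)/def2-SVP. The saddle point carries C5-C2 with a bond order of 0.35 at the transition state and C8-C7 with a bond order of 0.43. Inside the ring of partner A we find C3-C1 with a bond order of 1.47, C5-C3 with a bond order of 1.36 and C1-C8 with a bond order of 1.35. The alkene of partner B stands with C2-C7 with a bond order of 1.31. On the scale of the whole change, C5-C2 has covered 38% of the way to its product bond order, and C8-C7 has covered 46% of the way to its product bond order. The two forming bonds have made 42% of their change in bond order on average. The blind forecast that the transition state would be early does not hold: the saddle point is central.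

Now the energies, and we fix those terms too: unless something else is named, barriers are counted from the separated molecules and given in free energy (low modes after Grimme, 1 atm), in the gas phase, at ωB97M-V/def2-TZVP//B3LYP-D3(BJ)/def2-SVP. What do the frontier orbitals of the two partners offer each other? In the calculation, the gap from the HOMO of partner B to the LUMO of partner A at B3LYP-D3(BJ)/def2-SVP, 5.4 eV, is larger than the gap from the HOMO of partner A to the LUMO of partner B at B3LYP-D3(BJ)/def2-SVP, 3.7 eV. What does it cost the partners to take up their shapes at the saddle point? The electronic distortion energy of partner B at B3LYP-D3(BJ)/def2-SVP in the gas phase, 13.9 kcal/mol, is smaller than that of partner A, 19.8 kcal/mol. The balance of the electronic terms reads as one line on the board: the 19.8 kcal/mol of electronic energy to distort partner A, the 13.9 kcal/mol of electronic energy to distort partner B and the electronic interaction energy of -23.5 kcal/mol between them add up to the barrier of 10.2 kcal/mol in electronic energy above the separated molecules at B3LYP-D3(BJ)/def2-SVP in the gas phase.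

And what does the whole step deliver? Across it the calculation arrives at a reaction energy that comes to -6.2 kcal/mol between the separate, relaxed molecules of the two sides, in free energy (low modes after Grimme, 1 atm) at ωB97M-V/def2-TZVP//B3LYP-D3(BJ)/def2-SVP in the gas phase.

There remains the free-energy climb itself, which we write out level by level. On the geometries optimised at B3LYP-D3(BJ)/def2-SVP, the saddle point's and those of the minima on both sides, the barrier in free energy (low modes after Grimme, 1 atm) above the separated molecules in the gas phase comes to 26.3 kcal/mol at B3LYP-D3(BJ)/def2-SVP, 32.3 kcal/mol at ωB97X-D/6-311+G(d,p), 29.4 kcal/mol at ωB97X-D/def2-SVP, 35.2 kcal/mol at ωB97X-D/def2-TZVP and 31.5 kcal/mol at ωB97M-V/def2-TZVP. The blind forecast of 30.0 kcal/mol for the barrier in free energy (low modes after Grimme, 1 atm) above the separated molecules at ωB97M-V/def2-TZVP//B3LYP-D3(BJ)/def2-SVP in the gas phase came out 1.5 kcal/mol too low, which counts as a hit.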